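`CO[C:9]([CH:5]=[CH2:8])=[CH2:2].O=C1C=CC(=O)[CH:7]=[C:3]1Br`

Change the group on C9 of a diene and leave the rest of the reaction alone: how far does the barrier move, and which other quantity moves along with it?

Begin with the drawings. Take the methoxy member as your example: `CO[C:9]([CH:5]=[CH2:8])=[CH2:2].O=C1C=CC(=O)[CH:7]=[C:3]1Br>>CO[C:9]1=[CH:5][CH2:8][C@:3]2(Br)C(=O)C=CC(=O)[C@@H:7]2[CH2:2]1`. On the left stands the diene `[CH2:8]=[CH:5][C:9](=[CH2:2])OC`, a chain of four carbons in the sequence C8, C5, C9, C2. C8-C5 and C9-C2 are drawn as double bonds, and C5-C9 as a single bond. The other reactant, `O=C1C=CC(=O)[C:3](Br)=[CH:7]1`, is a ring of six atoms with two carbonyl groups. Bromine stands on C3, and C7 is its neighbour in the ring, joined to it by a double bond.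

What must happen to get to the right-hand side? Two bonds form in every member: C8-C3 and C2-C7. C5-C9 rises to a double bond. C8-C5 drops to a single bond, C9-C2 drops to a single bond, and C3-C7 drops to a single bond as well. The product has a new ring of six atoms, made up of C8, C5, C9, C2, C7 and C3, and it shares the bond C3-C7 with the old ring. C3 now carries the bromine and three carbons. At the transition state the reacting atoms form a ring of six atoms in all four members.

So what differs? One group, the one on C9. Beside the methoxy member you have the diene of the trifluoromethyl member, `C=CC(=C)C(F)(F)F`, that of the fluoro member, `C=CC(=C)F`, and that of the chloro member, `C=CC(=C)Cl`. The other reactant is identical throughout.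

Where does this group stand relative to the reacting atoms? C9 is itself one of the six atoms of the ring. It is bonded directly to C2, the end of the diene that takes up C7. The other end, C8, lies two bonds away from C9, through C5.

Now sort the members by the atom attached to C9. The fluoro and chloro members put a halogen straight onto it, and they form a pair. The methoxy member puts an oxygen there, and that oxygen carries a methyl carbon. The trifluoromethyl member puts a carbon there, with three fluorines on it. That makes three kinds of attachment among four members.

Three questions are now open. How high is the barrier in each member? Does the reaction energy go along with it? And how far has each of the two new bonds come at the transition state, member by member?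

You need one convention before any number: barriers are counted from the separated molecules; unless something else is named they are given in electronic energy, in the gas phase, at ωB97M-V/def2-TZVP//B3LYP-D3(BJ)/def2-SVP. The members are compared by their exo transition states, and the endo ones are left out.

Start with the two members that differ in the kind of atom on C9, oxygen against carbon. Here The barrier in electronic energy above the separated molecules at ωB97M-V/def2-TZVP//B3LYP-D3(BJ)/def2-SVP in the gas phase for the methoxy member, 16.7 kcal/mol, and that for the trifluoromethyl member, 16.6 kcal/mol, are about the same. Now take the pair with a halogen on that carbon. One of the two has a barrier for the chloro member of 17.4 kcal/mol in electronic energy above the separated molecules at ωB97M-V/def2-TZVP//B3LYP-D3(BJ)/def2-SVP in the gas phase. Its partner in the pair has a barrier for the fluoro member of 18.4 kcal/mol in electronic energy above the separated molecules at ωB97M-V/def2-TZVP//B3LYP-D3(BJ)/def2-SVP in the gas phase.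

How wide is the whole spread? Across the four dienes you get a range of 1.8 kcal/mol between the lowest and the highest value of the barrier in electronic energy above the separated molecules at ωB97M-V/def2-TZVP//B3LYP-D3(BJ)/def2-SVP in the gas phase in the series. The energies at the level of the geometries can be compared in the same way, and across the same four structures they give a range of 2.9 kcal/mol between the lowest and the highest value of the barrier in electronic energy above the separated molecules at B3LYP-D3(BJ)/def2-SVP in the gas phase in the series.

Which other quantity do you lay beside these barriers? Take one at a time, and begin at the far end of the reaction, with the energy between the two separate reactants and the ring product. In rising order of the reaction energy in electronic energy between the separate, relaxed molecules of the two sides at ωB97M-V/def2-TZVP//B3LYP-D3(BJ)/def2-SVP in the gas phase: the trifluoromethyl member, -49.0 kcal/mol; the chloro member, -47.0 kcal/mol, and the methoxy member, -46.9 kcal/mol, about the same; the fluoro member, -45.8 kcal/mol.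

Now go inside the transition state. You have two new bonds to look at, and the group on C9 stands one bond away from C2. Begin with C2-C7, the new bond at the neighbour of C9. How long is it at the saddle point? In rising order of the length of C2-C7 at the transition state: the methoxy member, 2.04 Å; the chloro member, 2.12 Å, and the fluoro member, 2.13 Å, and the trifluoromethyl member, 2.14 Å, about the same. And the bond at the other end of the diene? In rising order of the length of C8-C3 at the transition state: the fluoro member, 2.37 Å, and the chloro member, 2.38 Å, and the trifluoromethyl member, 2.38 Å, about the same; the methoxy member, 2.60 Å.

A length is one measure. The other is the share of its change in bond order that each bond has made, and for this bond orders are Wiberg bond orders in the IAO basis, at B3LYP-D3(BJ)/def2-SVP. In rising order of the share of its change in bond order that C8-C3 has made at the transition state: the methoxy member, 19%; the chloro member, 28%, and the fluoro member, 29%, and the trifluoromethyl member, 29%, about the same. Turning to C2-C7, C2-C7 stands at 50% of its change in bond order at the transition state of the methoxy member, and C2-C7 stands at 42% of its change in bond order at the transition state of the trifluoromethyl member. In the pair with a halogen on C9, C2-C7 stands at 44% of its change in bond order at the transition state of the fluoro member, and C2-C7 stands at 45% of its change in bond order at the transition state of the chloro member.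

Put the two bonds of one member side by side: which has come further? Start with the oxygen on C9, where at the transition state of the methoxy member, C8-C3 is less advanced than C2-C7. For the two halogens, at the transition state of the chloro member, C2-C7 is further along than C8-C3, and at the transition state of the fluoro member, C8-C3 is less advanced than C2-C7.

One question remains. Where on the road from the reactants to the product do these saddle points stand? The transition state is early in all four members.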